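Notes for later, starting from the groups on and beside the reacting atoms in the step as drawn: `C[C@:6]1([CH:3]=O)[CH:5]=[CH:8][CH:4]=[C:2]1c1ccc([N+](=O)[O-])cc1>>C[C:6]1=[CH:5][CH:8]=[CH:4][C@@:2]1(c1ccc([N+](=O)[O-])cc1)[CH:3]=O`. The step drawn here, read from left to right, is a [1,5]-sigmatropic shift of an acyl group around a cyclopentadiene ring.

The reactant is built on a ring of five carbons. C6 is the saturated ring carbon. It carries a methyl group and a formyl group, and with its two ring neighbours that makes four different groups, so C6 is drawn as a stereocentre. The formyl carbon is C3, which bears one hydrogen and a double bond to oxygen. Directly beside C6 in the ring stands C2, which carries a phenyl ring with a nitro group para to the point of attachment. Going round from C6, the ring runs to C5, then across a double bond to C8, then to C4, then across a second double bond to C2, and back to C6. C5, C8 and C4 each bear one hydrogen.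

C3 is the atom that changes partners: C3-C6 breaks, and C3-C2 forms as the new bond to the neighbouring ring carbon. The formyl group keeps its hydrogen and its oxygen as drawn. Four ring bonds change order: C2-C4 drops to a single bond, C8-C5 drops to a single bond, C6-C5 rises to a double bond, and C4-C8 rises to a double bond.

In the product, C2 is the saturated ring carbon and the new stereocentre, bearing the formyl group and the nitrophenyl ring, while C6 bears its methyl group on a ring double bond.

Geometries from B3LYP-D3(BJ)/def2-SVP; on them electronic energies in the gas phase, barriers from the reactant at its lowest located minimum. This step's barrier reads 16.0 kcal/mol at M06-2X/def2-TZVP and 16.7 kcal/mol at ωB97M-V/def2-TZVP, a move by +0.7 kcal/mol. Eight of ten of the 60 steps of its class computed alike show a move between +1.1 kcal/mol and +1.9 kcal/mol, with a median of +1.5 kcal/mol: this step lies under the lower end of that span. Add the class's median to a barrier at M06-2X/def2-TZVP: in eight of ten or more of these steps the sum lay within 0.4 kcal/mol of the barrier at ωB97M-V/def2-TZVP; on a next step of the class allow for as much. For this step the sum did not come within the allowance: 17.5 kcal/mol, 0.8 kcal/mol from its barrier at ωB97M-V/def2-TZVP.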